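The bonds that form and break are the first thing to read off this step: `[Pd+:3]<-1([CH2:2][CH2:5]c2c3c(n(O)c(=O)c(=O)[nH]3)cc(Cl)c2Cl)<-[P:4](c2ccccc2)(c2ccccc2)CC[P:6]1(c1ccccc1)c1ccccc1>>[PdH+:3]<-1<-2(<-[P:4](c3ccccc3)(CC[P:6]2(c2ccccc2)c2ccccc2)c2ccccc2)<-[CH:5](=[CH2:2]1)c1c(c(cc2n(O)c(=O)c(=O)[nH]c12)Cl)Cl`. In the drawing Pd3-H5 forms while C5-H5 breaks; C5 joins Pd3 as part of the bound alkene. The step is the loss of a beta hydrogen from a cationic palladium alkyl to the metal. Arrows mark atoms through which ligands lend electrons to the metal, and neighbouring carbons with arrows are held side-on as one unit. Energies and coordinates were produced by the neural network potential OrbMol v2.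

Read that way, the starting drawing has Pd3 bonded to C2, a methylene carbon. C2 is bonded to C5, and C5 carries H5 and a fused pair of rings. One of these rings is a benzene ring bearing two chlorines on neighbouring carbons. The other is a six-membered ring holding a nitrogen with a hydroxyl group, a nitrogen with a hydrogen, and two neighbouring carbonyl groups. At the start Pd3 bears bis(diphenylphosphino)ethane. Its atoms P4 and P6 are joined by a two-carbon bridge and close a five-membered ring with Pd3, and each phosphorus bears two phenyl rings. The final drawing has a double bond between C2 and C5, and H5 sits on the metal as a hydride.

The drawing leaves some matters open. Does H5 reach towards the metal before the step begins? At the start H5 and C5 are held by Pd3 in an agostic contact, which the drawing omits. Which atom faces which phosphorus across the metal? On Pd3, C2 lies opposite P6 at the start and the former H5 opposite P4 at the end, and no rearranged form was examined. What is the charge of the whole, and does anything accompany it? The complex bears one positive charge overall, and the counterion was left out.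

The shape at the three points comes next, beginning with the hydrogen in transit. C5-H5 runs from 1.19 Å in the starting form to 1.71 Å at the top of the barrier. Pd3-H5 is 1.59 Å at the top of the barrier and 1.57 Å in the final form. The angle C5-H5-Pd3 is 87° at the top of the barrier and 70° in the final form. Then come the two carbons that hold the metal. Pd3-C5 runs from 2.36 Å in the starting form to 2.28 Å at the top of the barrier. At the top of the barrier Pd3-C2 reads 2.16 Å; it is 2.04 Å in the starting form and 2.29 Å in the final form. In the starting form C2-C5 is 1.50 Å, at the top of the barrier 1.41 Å, in the final form 1.37 Å. The two phosphorus atoms complete the picture. Pd3-P4 measures 2.33 Å at the top of the barrier, against 2.26 Å in the starting form and 2.37 Å in the final form. Pd3-P6 is 2.35 Å in the starting form, 2.29 Å at the top of the barrier and 2.25 Å in the final form.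

OrbMol v2 imitates ωB97M-V/def2-TZVPD, and a small network trained at this level on like steps corrected its electronic energies. What does it cost to pass the top, and where does the step end? Counting starts at the starting minimum, with gas-phase electronic energy. The forward climb crosses a 5.1 kcal/mol barrier. One initial conformer underlies the barrier. The end lies 2.8 kcal/mol above the start. One barrier of the step, forward or back, lies near the method's error. Zero-point energy is left out of the electronic energies, while a hydrogen moves in this step.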